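Note to self: the forecaster had the drawn structures, the list of bonds that change, the level and the medium, and it had no number from the calculation. So start from the drawing. The reactant is `O=[C:2]1[CH2:1][C@H:5](C(F)(F)F)[CH2:7]1`, a four-membered ring with its carbonyl at C2. C2 is bonded to the methylene carbons C1 and C7, and both of those are bonded to C5, which bears the trifluoromethyl group. C1-C5 breaks and C7-C2 breaks. C1-C2 gains double-bond character in the ketene `C=C=O`, and C5-C7 rises to a double bond in the alkene `C=CC(F)(F)F`.

As drawn, from left to right, this step is a [2+2] cycloreversion of a cyclobutanone to a ketene and an alkene.

The forecaster reasoned that the step should be strongly uphill because two carbon-carbon sigma bonds would be traded for two pi bonds. It reasoned that relief of the four-membered ring would pay for only part of that trade. The forecaster thought that the trifluoromethyl group would stabilise the fragment developing at C5 only weakly, and it thought that the barrier should sit slightly under that of an unsubstituted ring. The secondary carbon at C5 was thought to make C1-C5 a little easier to stretch. The forecaster expected a very asynchronous transition state. The forecaster judged that C7-C2 would be only moderately stretched there, and it judged that C1-C5 would be far along toward rupture. The forecaster concluded that one bond well broken and the other still substantially intact should make a transition state central along the path.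

Now the geometry, starting with the ring bond at the trifluoromethyl carbon. The optimised structures have C1-C5 measuring 1.56 Å at the reactant end of the path and C1-C5 measuring 2.52 Å at the transition state. The forecast of 2.25 Å for C1-C5 is 0.27 Å shorter than the calculated value.

The other breaking bond comes in with C7-C2 measuring 1.54 Å at the reactant end of the path and C7-C2 measuring 1.79 Å at the transition state. The forecast of 1.85 Å for C7-C2 is 0.06 Å longer than the calculated value and counts as a hit.

The saddle point carries a single imaginary frequency of 486i cm-1. Of the stretching of the two breaking bonds in the imaginary mode, C7-C2 makes up 78%. Along the path the bonds change in one stage.

How far have the bonds come? By bond order is meant the Wiberg bond order in the IAO basis, by charge the IAO charge, at B3LYP-D3(BJ)/def2-SVP. The two ring bonds that break show a bond order of 0.31 for C1-C5 at the transition state and a bond order of 0.56 for C7-C2. Inside the two departing fragments the calculation has a bond order of 1.40 for C1-C2 and a bond order of 1.32 for C5-C7. C1-C5 has made 69% of its change in bond order, and C7-C2 has made 41% of its change in bond order. The two breaking bonds have made 55% of their change in bond order on average. On the look of the saddle point, the blind forecast that the transition state would be central holds: this is a central transition state.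

Charges next, for the record. The methylene end of the ketene fragment has -0.32 e on C1 at the reactant end of the path and -0.38 e on C1 at the transition state. The carbonyl carbon has 0.40 e on C2 at the reactant end of the path and 0.35 e on C2 at the transition state. The carbon with the trifluoromethyl group has -0.15 e on C5 at the reactant end of the path and -0.10 e on C5 at the transition state.

Now the energies. The level is B3LYP-D3(BJ)/def2-TZVP//B3LYP-D3(BJ)/def2-SVP in the gas phase and the energies are given in enthalpy, unless something else is named; a barrier is counted from the reactant at its lowest located minimum. The overall step comes with a reaction energy in enthalpy between the separate, relaxed molecules of the two sides at B3LYP-D3(BJ)/def2-TZVP//B3LYP-D3(BJ)/def2-SVP in the gas phase that comes to 19.8 kcal/mol.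

A continuum around the molecule is the next thing to check. Going from the gas phase to the SMD (solvation model based on density) continuum model of acetonitrile at B3LYP-D3(BJ)/def2-SVP, in electronic energy, moves the barrier, counted from the reactant at its lowest located minimum, by 0.9 kcal/mol, which counts as about the same. Going from the gas phase to a conductor-like polarizable continuum model of toluene at B3LYP-D3(BJ)/def2-SVP, in electronic energy, moves the barrier, counted from the reactant at its lowest located minimum, by 0.0 kcal/mol, which counts as about the same.

What remains is the climb itself, across the functionals. Keeping the structures of the saddle point and of the minima on both sides as B3LYP-D3(BJ)/def2-SVP gave them, the barrier in enthalpy above the reactant at its lowest located minimum in the gas phase is 55.6 kcal/mol at B3LYP-D3(BJ)/def2-SVP, 59.3 kcal/mol at M06-2X/def2-TZVP, 61.1 kcal/mol at ωB97M-V/def2-TZVP, 62.2 kcal/mol at ωB97X-D/6-311+G(d,p) and 52.2 kcal/mol at B3LYP-D3(BJ)/def2-TZVP. The blind forecast of 52.0 kcal/mol for the barrier in enthalpy above the reactant at its lowest located minimum at B3LYP-D3(BJ)/def2-TZVP//B3LYP-D3(BJ)/def2-SVP in the gas phase lies 0.2 kcal/mol under the calculated value and counts as a hit.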